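Question: for the addition of `C=C=C` to `CC(C)=[NH+][C-](C)C`, follow the reaction along its path and say where the transition state lies, how high the barrier is, and in what order the two new bonds are made.

Start at the reactant end, with every bond still as drawn. The first partner, with its labels `C[C:9](C)=[NH+:2][C-:3](C)C`, is a chain of three reacting atoms. N2 is in the middle, carries a hydrogen and the formal positive charge, and is drawn with a double bond to C9. On its other side is C3, which carries the formal negative charge. C9 and C3 each hold two methyl groups. The second partner, `C=[C:7]=[CH2:8]`, is a chain of three carbons with two double bonds that share the central atom C7. C8 is one of its methylene ends; the other methylene end takes no part in the ring.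

The product `C=[C:7]1[CH2:8][C:9](C)(C)[NH:2][C:3]1(C)C` tells which bonds must change. C3-C7 forms and C9-C8 forms, so a ring closes. That ring holds five atoms: C7, C8, C9, N2 and C3. C8-C7 drops to a single bond, and C9-N2 drops to a single bond as well. The untouched double bond of the second partner remains as a methylene group outside the ring on C7, and both formal charges are gone.

Three things are open. How high is the climb? Where on the path does the saddle point lie? Do the two carbon-carbon bonds close one after the other or side by side?

Two conventions come in before any number. On the energies, what follows is electronic energy at B3LYP-D3(BJ)/def2-SVP in the gas phase wherever nothing else is named, with each barrier counted from the complex of the two partners. On the bonds, bond orders are Wiberg bond orders in the IAO basis.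

The thing to look at near the start of the stretch is the pair of gaps that must close, one from C3 to C7 and one from C9 to C8. The computed path shows that at 1% of the stretch of the path in which the bonds change the electronic energy at B3LYP-D3(BJ)/def2-SVP in the gas phase is 1.8 kcal/mol above the complex of the two partners, with C3-C7 at 2.93 Å (bond order 0.06), C9-C8 at 2.75 Å (0.08).

Next comes the top of the profile. The calculation finds a barrier in electronic energy above the complex of the two partners at B3LYP-D3(BJ)/def2-SVP in the gas phase that comes to 3.7 kcal/mol. On the same geometry, the second method yields a barrier in electronic energy above the complex of the two partners at ωB97M-V/def2-TZVP//B3LYP-D3(BJ)/def2-SVP in the gas phase that comes to 4.0 kcal/mol. As for the position of that top, the transition state lies at 27% of the stretch of the path in which the bonds change. The computed bond changes add that judged by how far the bond changes have come, the transition state is early.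

Beyond the saddle point the same two gaps are worth a second look, now with their bond orders side by side. In the calculation, at 48% of the stretch of the path in which the bonds change the electronic energy at B3LYP-D3(BJ)/def2-SVP in the gas phase is 1.6 kcal/mol below the complex of the two partners, with C3-C7 at 2.30 Å (bond order 0.43), C9-C8 at 2.29 Å (0.45).

What remains is the order of the two closures. How do they relate to each other over the whole stretch? Here the computed bond orders say that along the path C9-C8 and C3-C7 change together.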